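`COc1ccccc1[S@@+:9]([CH2-:6])[CH2:5][CH3:2]`

Sulfur S9 carries three groups as drawn: a benzene ring with a methoxy group on the carbon next to the one bonded to sulfur, a methylene carbon C6 with a formal negative charge, and an ethyl group bonded through C5, whose end carbon C2 holds H2. S9 itself has a formal positive charge and a marked configuration. The step as drawn is `COc1ccccc1[S@@+:9]([CH2-:6])[CH2:5][CH3:2]>>COc1ccccc1[S:9][CH3:6].[CH2:5]=[CH2:2]`. As drawn, from left to right, this step is an alpha',beta elimination of a free sulfonium ylide over five centres, the ylide carbon taking the beta hydrogen, giving an alkene and a sulfide.

The left side is the single molecule `[CH2-:6][S@@+:9]([CH2:5][CH3:2])c1ccccc1OC`. The right side has two molecules: the sulfide `COc1ccccc1[S:9][CH3:6]` and ethylene, `[CH2:5]=[CH2:2]`. The reacting atoms form the chain C6, S9, C5, C2, H2. H2 passes from C2 to C6: H2-C2 breaks and H2-C6 forms. C6 now has three hydrogens and is a methyl carbon. C5-S9 breaks, and sulfur has two carbon partners on the product side, the ring and C6. C2-C5 rises to a double bond, with two hydrogens on each of its carbons. Both formal charges are gone on the product side, and the sulfur of the sulfide has no marked configuration.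

Reaction energies are differences between the separate, relaxed molecules of the two sides; the two levels differ in how the energy is computed, not in the structures: the geometries are those of B3LYP-D3(BJ)/def2-SVP; the energies are electronic, in the gas phase. At B3LYP/def2-SVP this step's reaction energy is -34.4 kcal/mol; at B3LYP-D3(BJ)/def2-SVP it is -27.6 kcal/mol; the shift is +6.8 kcal/mol. Within the class, over 62 counted steps, the shift has its median at +7.5 kcal/mol; +5.4 kcal/mol to +10.6 kcal/mol holds eight of ten; not among those counted, this step lies inside that span. On a further step of the class, add 7.5 kcal/mol to the value at B3LYP/def2-SVP, and the result estimates that step's reaction energy at B3LYP-D3(BJ)/def2-SVP, usually to within 3.1 kcal/mol, as far as that span reaches from the median; what the margin covers is the shift's spread among the counted steps, not the error of either level. For this step the rule yields -34.4 kcal/mol plus 7.5 kcal/mol, that is -26.9 kcal/mol; the value computed at B3LYP-D3(BJ)/def2-SVP is -27.6 kcal/mol, 0.7 kcal/mol away, inside the margin; taken over unchanged, the value at B3LYP/def2-SVP would lie 6.8 kcal/mol from the one at B3LYP-D3(BJ)/def2-SVP.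

How often such an estimate holds was counted on some computed cases of the class; for further cases it may hold less often.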